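A: The forecaster reasoned from this drawing alone: `c1(ccccc1)-c1ccc(-c2onc(-c3ccc(cc3)C[N:4](CCC[CH2:5][Br:6])C3CC(C3)(C(=O)O)C(=O)O)n2)cc1F>>C(=O)(C1(C(=O)O)CC([N+:4]2([CH2:5]CCC2)Cc2ccc(-c3nc(-c4ccc(-c5ccccc5)c(F)c4)on3)cc2)C1)O.[Br-:6]`. It reasoned that the lone pair on N4 should attack C5 from the back. It thought that two neutral groups would become an ion pair inside one molecule. It argued that nothing around them would take up the charges, and it judged the step costly for that.

B: What did it count against that cost?

A: The forecaster argued that the tether would hold the nitrogen close to C5. It also expected help from a nitrogen with three carbon substituents and from bromide as a leaving group. From that balance it guessed a value for the barrier.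

B: And the shape of the transition state?

A: The forecaster pictured a late transition state with C5-Br6 strongly stretched and with considerable charge on the bromine. It reasoned that the tether would bend the angle through C5, and it expected a slightly long forming bond from that. It guessed one length for each of the two bonds.

B: Good. Now back to the drawing. What can anyone read off it?

A: The step is a displacement of bromide by an amine of the same chain, which closes a ring. In the reactant N4 bears three groups: a four-carbon chain with Br6 on its terminal carbon C5, a methylene linked to a benzene ring, and a cyclobutane ring with two carboxylic acid groups on one ring carbon. N4-C5 forms and C5-Br6 breaks. In the product N4 carries a positive formal charge, and Br6 stands apart as bromide, `[Br-]`.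

B: What are the computed lengths for C5-Br6?

A: The optimised reactant has C5-Br6 at 1.96 Å at the path's start. The saddle point shows a C5-Br6 length of 2.50 Å in the transition structure. The guess of 2.60 Å for C5-Br6 came out 0.10 Å too long.

B: And N4-C5?

A: The product structure has an N4-C5 distance of 1.53 Å at the path's product end. The saddle point carries N4-C5 of length 2.09 Å in the transition state. The forecast of 2.10 Å for N4-C5 came out 0.01 Å too long.

B: How far have the two bonds changed at that point?

A: The Wiberg bond orders were computed with GFN2-xTB. The two changing bonds show an N4-C5 bond order of 0.30 at the transition state and a C5-Br6 bond order of 0.56. By these bond orders the transition state lies earlier than the forecaster pictured.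

B: That leaves the energies. How high is the climb?

A: Behind structures and energies stands OrbMol v2 (a neural network potential). The scale is gas-phase free energy (low modes treated after Grimme, 298 K, 1 atm), from the path's first minimum, save where noted. For the step as drawn the calculation finds a reaction energy that comes to 4.3 kcal/mol from start to end of the path, the products staying together as an ion pair. The climb to the saddle point comes out as a barrier of 27.3 kcal/mol. The blind guess of 22.0 kcal/mol for the barrier was 5.3 kcal/mol too low. The path was traced from a single starting conformer. The potential was built to copy ωB97M-V/def2-TZVPD. The reaction energy is uphill only because nothing solvates the ions in the gas phase: in a polar solvent such a ring closure runs downhill, to the ammonium salt.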